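Notes to self on what "the barrier" means for one saddle point. Start from the drawn structures. The furan `Br[c:3]1[cH:1][cH:7]o[cH:6]1` carries bromine on C3, next to the ring carbon C6; its other carbon beside oxygen is C7, joined to C1. The quinone `O=C1C=CC(=O)[C:2](F)=[CH:8]1` has fluorine on C2, and both C2 and C8 sit next to a carbonyl group. C7-C2 forms and C6-C8 forms, giving `O=C1C=CC(=O)[C@@:2]2(F)[C@@H:7]3[CH:1]=[C:3](Br)[C@@H:6](O3)[C@@H:8]12` with the furan oxygen as a bridge. C1-C3 rises to a double bond, while C2-C8 drops to a single bond. The reacting atoms make a ring of six atoms at the transition state, and the path is the exo one.

The forecaster reasoned that the furan would be a reluctant diene, and that giving up its ring delocalization should cost part of the climb. It thought the bromine on C3 should change the step only slightly. The forecaster argued that the two carbonyl groups should pull electron density from the reacting double bond, so the climb should stay moderate. The fluorine was expected to add withdrawal, which the forecaster thought a fully substituted C2 would partly offset. The forecaster judged that the bridged product would limit the energy released.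

Convention for the energies: what follows is electronic energy at ωB97M-V/def2-TZVP on geometries from B3LYP-D3(BJ)/def2-SVP in the gas phase wherever nothing else is named, with each barrier counted from the separated molecules. For the climb itself, the blind forecast of 18.0 kcal/mol for the barrier in electronic energy above the separated molecules at ωB97M-V/def2-TZVP//B3LYP-D3(BJ)/def2-SVP in the gas phase was 1.0 kcal/mol too high, which counts as a hit. On the energy of the whole step: the blind forecast of -11.0 kcal/mol for the reaction energy in electronic energy between the separate, relaxed molecules of the two sides at ωB97M-V/def2-TZVP//B3LYP-D3(BJ)/def2-SVP in the gas phase was 1.7 kcal/mol too high, which counts as a hit.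

Now the kinds of energy. With zero-point energy the same saddle point has a 17.9 kcal/mol barrier in electronic energy with zero-point energy above the separated molecules at ωB97M-V/def2-TZVP//B3LYP-D3(BJ)/def2-SVP in the gas phase. The enthalpy of activation is the electronic climb with zero-point and thermal terms of saddle point and reactants added. Here it comes out as a 17.5 kcal/mol barrier in enthalpy above the separated molecules at ωB97M-V/def2-TZVP//B3LYP-D3(BJ)/def2-SVP in the gas phase. The next kind gives a 31.3 kcal/mol barrier in free energy (harmonic, 1 atm) above the separated molecules at ωB97M-V/def2-TZVP//B3LYP-D3(BJ)/def2-SVP in the gas phase. As a shift, going from electronic energy to free energy (harmonic, 1 atm) at B3LYP-D3(BJ)/def2-SVP in the gas phase raises the barrier, counted from the separated molecules, by 14.3 kcal/mol. Treating the low modes differently yields a 32.1 kcal/mol barrier in free energy (low modes after Grimme, 1 atm) above the separated molecules at ωB97M-V/def2-TZVP//B3LYP-D3(BJ)/def2-SVP in the gas phase. Changing the standard state as well leaves a 30.2 kcal/mol barrier in free energy (low modes after Grimme, 1 M) above the separated molecules at ωB97M-V/def2-TZVP//B3LYP-D3(BJ)/def2-SVP in the gas phase.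

Then the levels: on the geometries optimised at B3LYP-D3(BJ)/def2-SVP, the saddle point's and those of the minima on both sides, the barrier in electronic energy above the separated molecules in the gas phase comes to 13.5 kcal/mol at B3LYP-D3(BJ)/def2-SVP, 13.1 kcal/mol at PBE0-D3(BJ)/def2-TZVP, 19.9 kcal/mol at ωB97X-D/def2-TZVP and 17.0 kcal/mol at ωB97M-V/def2-TZVP. Against the geometry's own level, set against B3LYP-D3(BJ)/def2-SVP, PBE0-D3(BJ)/def2-TZVP//B3LYP-D3(BJ)/def2-SVP moves the barrier, counted from the separated molecules, by 0.4 kcal/mol, which counts as about the same, both in electronic energy in the gas phase. Likewise, set against B3LYP-D3(BJ)/def2-SVP, ωB97X-D/def2-TZVP//B3LYP-D3(BJ)/def2-SVP raises the barrier, counted from the separated molecules, by 6.4 kcal/mol, both in electronic energy in the gas phase.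

The media come at the end of my notes. Going from the gas phase to the SMD (solvation model based on density) continuum model of toluene at B3LYP-D3(BJ)/def2-SVP, in electronic energy, moves the barrier, counted from the separated molecules, by 0.2 kcal/mol, which counts as about the same. Going from the gas phase to the SMD (solvation model based on density) continuum model of acetonitrile at B3LYP-D3(BJ)/def2-SVP, in electronic energy, moves the barrier, counted from the separated molecules, by 0.5 kcal/mol, which counts as about the same.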